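Look first at what sits on the reacting atoms. The diene is `Cl[C:2]1=[CH:6][CH:7]=[CH:5]CC1`, a six-membered ring in which C2 carries the chlorine and C5 carries only hydrogen. Its partner is `O=C[CH:4]=[CH2:1]`, where C4 bears the aldehyde group and C1 is a plain methylene end. Which bonds must appear? C2-C1 forms and C5-C4 forms, and the product is the bicyclic `O=C[C@H]1C[C@@]2(Cl)C=C[C@@H]1CC2`, with the chlorine on a bridgehead carbon. The path treated is the endo one, with the enal s-cis, and the reacting atoms make a ring of six atoms at the saddle point.

How high would you put the climb with only these drawings in hand? The forecaster reasoned that a diene tied into a ring should pay nothing for getting into shape. It thought the aldehyde group would ease the approach compared with a plain alkene. The chlorine was expected to pull and push electrons in roughly equal measure, so the forecaster assumed a small net effect from it. For the reaction energy the forecaster argued that trading two pi bonds for two sigma bonds should release a great deal of energy. It reasoned that a bicyclic adduct would give back somewhat less than an open-chain one.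

Now you need a convention before any energy: the level is ωB97M-V/def2-TZVP//B3LYP-D3(BJ)/def2-SVP in the gas phase and the energies are given in electronic energy, unless something else is named; a barrier is counted from the separated molecules. For this cycloaddition the calculation finds a barrier of 17.7 kcal/mol in electronic energy above the separated molecules at ωB97M-V/def2-TZVP//B3LYP-D3(BJ)/def2-SVP in the gas phase. On the height of the saddle point, the blind forecast of 17.0 kcal/mol for the barrier in electronic energy above the separated molecules at ωB97M-V/def2-TZVP//B3LYP-D3(BJ)/def2-SVP in the gas phase came out 0.7 kcal/mol too low, which counts as a hit. Then the other side of the hill. The blind forecast of -33.0 kcal/mol for the reaction energy in electronic energy between the separate, relaxed molecules of the two sides at ωB97M-V/def2-TZVP//B3LYP-D3(BJ)/def2-SVP in the gas phase came out 4.9 kcal/mol too high.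

From where else can you count? The two partners form a complex on the way in, and starting there you get a barrier of 20.4 kcal/mol in electronic energy above the complex of the two partners at ωB97M-V/def2-TZVP//B3LYP-D3(BJ)/def2-SVP in the gas phase. At the level of the geometry itself, counted from the complex of the two partners the barrier in electronic energy at B3LYP-D3(BJ)/def2-SVP in the gas phase is 5.2 kcal/mol higher than counted from the separated molecules. The depth of the complex is no sharp number here: in a double-zeta basis close partners borrow each other's basis functions, and that lowers both the complex and the transition state by a few kcal/mol against the separated molecules.

What happens when you keep the geometries and change the level? Here with the saddle point and the minima on both sides kept as optimised at B3LYP-D3(BJ)/def2-SVP, the barrier in electronic energy above the separated molecules in the gas phase comes to 10.5 kcal/mol at B3LYP-D3(BJ)/def2-SVP, 21.9 kcal/mol at B3LYP/6-31G(d), 10.7 kcal/mol at B3LYP-D3(BJ)/6-31G(d) and 17.7 kcal/mol at ωB97M-V/def2-TZVP. Now take two of these levels one at a time. Set against B3LYP-D3(BJ)/def2-SVP, B3LYP/6-31G(d)//B3LYP-D3(BJ)/def2-SVP raises the barrier, counted from the separated molecules, by 11.4 kcal/mol, both in electronic energy in the gas phase. With the other level, set against B3LYP-D3(BJ)/def2-SVP, B3LYP-D3(BJ)/6-31G(d)//B3LYP-D3(BJ)/def2-SVP moves the barrier, counted from the separated molecules, by 0.2 kcal/mol, which counts as about the same, both in electronic energy in the gas phase.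

And a surrounding medium? For the polar one, going from the gas phase to the SMD (solvation model based on density) continuum model of acetonitrile at B3LYP-D3(BJ)/def2-SVP, in electronic energy, moves the barrier, counted from the separated molecules, by 0.4 kcal/mol, which counts as about the same. For the other one, going from the gas phase to the SMD (solvation model based on density) continuum model of toluene at B3LYP-D3(BJ)/def2-SVP, in electronic energy, moves the barrier, counted from the separated molecules, by 0.9 kcal/mol, which counts as about the same.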